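`C/[N:5]=[N+:9](\C)[N-:6]C(=O)C(F)(F)F.CC(=O)O[CH:8]=[CH2:1]>>CC(=O)O[C@H:8]1[N:6](C(=O)C(F)(F)F)[N:9](C)[N:5](C)[CH2:1]1`

`CC(=O)[N-:6]/[N+:9](C)=[N:5]/C.CC(=O)O[CH:8]=[CH2:1]>>CC(=O)O[C@H:8]1[N:6](C(C)=O)[N:9](C)[N:5](C)[CH2:1]1`

One class holds both reactions shown: taken from left to right as drawn, either one is a 1,3-dipolar cycloaddition of an azimine to an alkene.

Same in both: the alkene partner, with its acetoxy group on C8 and C1 as the methylene end, and an azimine built on a chain of three nitrogens, N5, N9 and N6, with a methyl group on N5 and another on N9. Left-hand side, in the trifluoroacetyl member and the acetyl member alike: two separate molecules. In the azimine, N5 is double-bonded to N9, N9 carries the positive charge and N6 the negative one. In the alkene, C1 is double-bonded to C8. Right-hand side: one uncharged molecule holding a ring of five atoms, C1, N5, N9, N6 and C8. New in that ring: N5-C1 forms and N6-C8 forms. Gone are the two double bonds: N5-N9 drops to a single bond, and C1-C8 drops to a single bond. The changed group is the one on N6: trifluoroacetyl in the trifluoroacetyl member, acetyl in the acetyl member. Its carbonyl carbon is bonded directly to N6 on both sides, so it sits on an atom whose bonds change. On the right, N6 is a ring atom, bonded to N9, C8 and this group. The two groups differ at the carbon attached to that carbonyl carbon, two bonds from N6: it bears three fluorines in the trifluoroacetyl member and three hydrogens in the acetyl member.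

Lower means more negative or less positive, and a lower member is named only where the two differ by more than 1.0 kcal/mol; right-hand side less left-hand side, taken between the separate, relaxed molecules of the two sides: that is either member's reaction energy; the same structures, optimised at B3LYP-D3(BJ)/def2-SVP, are used for both kinds of energy, and the harmonic frequencies come from that level; the four reaction energies are computed at B3LYP-D3(BJ)/def2-SVP for the gas phase; each free energy is that of ideal gases at 1 atm and 298.15 K; two molecules end as one in both reactions: translation and rotation are given up for vibration, a loss of entropy that the free energy counts and the electronic energy does not.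

For the reaction energy in electronic energy the calculation returns -50.0 kcal/mol for the trifluoroacetyl member and -51.5 kcal/mol for the acetyl member, so that the acetyl member lies 1.5 kcal/mol lower.

In free energy the reaction energy of the trifluoroacetyl member is -30.4 kcal/mol and that of the acetyl member -32.6 kcal/mol; the acetyl member's reaction energy is the lower of the two, by 2.2 kcal/mol.

The difference, the acetyl member's reaction energy less the trifluoroacetyl member's, is itself a reaction energy: that of a formal exchange, the acetyl member's reaction run forwards and the trifluoroacetyl member's run backwards.

From electronic energy to free energy, +19.6 kcal/mol is the shift of the trifluoroacetyl member's reaction energy and +18.9 kcal/mol that of the acetyl member's; that takes the difference from -1.5 kcal/mol to -2.2 kcal/mol: a change of 0.7 kcal/mol.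

Within the class (289 counted pairs from 214 reactions), a pair's difference changes by a median of 0.6 kcal/mol, against 19.2 kcal/mol for a reaction energy alone, both as sizes; in eight pairs out of ten the change is 1.0 kcal/mol or less; a lower member can be named in electronic energy in 224 pairs: in free energy the same member is lower in 208, the other in none, and the call is too close in 16; this pair is part of that count.

Given a further pair from this class, carry the difference in electronic energy over unchanged; eight times out of ten the difference in free energy lies within 1.0 kcal/mol of that; the ranking is kept in 208 of 224 ranked pairs; the 0.6 kcal/mol of a difference compares with 19.2 kcal/mol for a reaction energy on its own: at least double; the counts compare one setting with the other and give no verdict on the harmonic treatment.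

In this pair the difference changes by 0.7 kcal/mol, within the rule's 1.0 kcal/mol; in electronic energy as in free energy, the lower reaction energy belongs to the acetyl member.

How often such an estimate holds was counted on some computed cases of the class; for further cases it may hold less often.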